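`COC[C:7]#[C:3][CH2:6][O:2][S@:5](C)=O>>COC[C:7](=[C:3]=[CH2:6])[S:5](C)(=O)=[O:2]`

`C[S@:5](=O)[O:2][CH2:6][C:3]#[C:7]c1ccccc1>>C[S:5](=O)(=[O:2])[C:7](c1ccccc1)=[C:3]=[CH2:6]`

The pair shown is made of two reactions of a single class: from left to right as drawn, a [2,3] rearrangement of a propargyl sulfinate to an allenyl sulfone each time.

The single change between the two structures is the group on C7: the methoxymethyl member has a methoxymethyl group there, the phenyl member a phenyl ring. On the left-hand side of each reaction stands a propargyl sulfinate. C7 is triple-bonded to C3, C3 carries the methylene carbon C6, and C6 is tied through O2 to the sulfur S5, which holds a methyl group and a doubly bonded oxygen. On the right-hand side stands an allenyl sulfone, with the chain C7, C3, C6 joined by two double bonds and S5 attached to C7. The bond changes are the same for both members. The right-hand side has a new bond C7-S5, and C6-O2 is gone. C3-C6 is drawn single on the left and double on the right. C7-C3 is triple on the left and double on the right. O2-S5 is single on the left and double on the right. The changed group sits directly on C7, one of the atoms whose bonds change, on both sides: beside the triple bond in the sulfinate, and on the same carbon as S5 in the sulfone.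

A reaction energy is, for both members, the difference between the reactant and the product, each at its lowest located minimum, left-hand side subtracted from right-hand side; reaction energies are ranked with their signs, the more negative being the lower, and not ranked at 1.0 kcal/mol or less apart; reactants and products keep the structures optimised at B3LYP-D3(BJ)/def2-SVP, at whichever level their energy is computed; the reaction energies compared are electronic ones, for the gas phase. Taken at B3LYP-D3(BJ)/def2-SVP, the reaction energy is -1.9 kcal/mol in the methoxymethyl member's case and 1.7 kcal/mol in the phenyl member's; the methoxymethyl member's reaction energy is the lower of the two, by 3.6 kcal/mol. At ωB97M-V/def2-TZVP, -15.3 kcal/mol is computed as the reaction energy of the methoxymethyl member, -10.9 kcal/mol as that of the phenyl member; the methoxymethyl member's reaction energy is the lower of the two, by 4.4 kcal/mol. The difference, the phenyl member's reaction energy less the methoxymethyl member's, is itself a reaction energy: that of a formal exchange, the phenyl member's reaction run forwards and the methoxymethyl member's run backwards. As the level changes, the methoxymethyl member's reaction energy shifts by -13.4 kcal/mol, the phenyl member's by -12.6 kcal/mol: the difference goes from +3.6 kcal/mol to +4.4 kcal/mol, a change of 0.8 kcal/mol. For this class the count runs over 39 pairs, which draw on 33 reactions: a reaction energy shifts by 12.5 kcal/mol in the median, a difference by 0.4 kcal/mol (sizes only); eight in ten differences change by 1.3 kcal/mol at most; of 13 pairs with a lower member at B3LYP-D3(BJ)/def2-SVP, that member is still the lower at ωB97M-V/def2-TZVP in 8, the other one in none, and the call is too close in 5; this pair was itself counted. For a pair of the class that was not counted, take the difference as it stands at B3LYP-D3(BJ)/def2-SVP and use that value at ωB97M-V/def2-TZVP: eight pairs out of ten stay within 1.3 kcal/mol; in 8 of the 13 ranked pairs the lower member stays the same; one reaction energy alone shifts by 12.5 kcal/mol in the median, at least double the 0.4 kcal/mol of a difference; agreement between the two settings is counted; the accuracy of either level is a separate matter. The rule, applied to this pair, misses by 0.8 kcal/mol, within the 1.3 kcal/mol allowed; the methoxymethyl member stays the lower member, at B3LYP-D3(BJ)/def2-SVP and at ωB97M-V/def2-TZVP.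

How often such an estimate holds was counted on some computed cases of the class; for further cases it may hold less often.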